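Let us start with what the two routes have in common, and draw it once. On the left of the board we put `C1CC1[N+:8](=[CH2:4])[O-:1]`: C4 is doubly bonded to N8, N8 carries the formal positive charge and a cyclopropyl ring, and O1 on N8 carries the formal negative charge. Beside it we put `CC(C)OC[C:5]#[CH:3]`: a triple bond between C5 and C3, with a hydrogen on C3 and, on C5, a methylene group linked through oxygen to an isopropyl group. These two molecules are where both routes begin. The three-atom stretch C4, N8, O1 has two ends, the triple bond has two ends, and each end of the one meets an end of the other. Two bonds form, and the reacting atoms make a ring of five atoms at the transition state. C4-N8 drops to a single bond in both products, and the triple bond C5-C3 ends up as the ring's double bond. All of that is shared.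

The fork lies in the pairing, and we can write it out. In one pairing, the substituted carbon C5 meets carbon C4, and C3 meets O1: `C1CC1[N+:8](=[CH2:4])[O-:1].CC(C)OC[C:5]#[CH:3]>>CC(C)OC[C:5]1=[CH:3][O:1][N:8](C2CC2)[CH2:4]1`. C4-C5 forms, O1-C3 forms, and the product is `CC(C)OC[C:5]1=[CH:3][O:1][N:8](C2CC2)[CH2:4]1`, with the side chain on the ring carbon bonded to C4. In the other pairing, the substituted carbon C5 meets O1, and C3 meets C4: `C1CC1[N+:8](=[CH2:4])[O-:1].CC(C)OC[C:5]#[CH:3]>>CC(C)OC[C:5]1=[CH:3][CH2:4][N:8](C2CC2)[O:1]1`. C4-C3 forms, O1-C5 forms, and the product is `CC(C)OC[C:5]1=[CH:3][CH2:4][N:8](C2CC2)[O:1]1`, with the side chain on the ring carbon bonded to O1. We call them the substituted carbon at carbon path and the substituted carbon at oxygen path.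

So four questions go on the board. How far have the new bonds come at each transition state? How high is each barrier, counted from the shared starting pair? Can the two barriers be told apart at all? And where, at the two transition states, do the charges on the reacting atoms differ?

Take the bonds. The charges are IAO charges and the bond orders are of Wiberg's kind, in the IAO basis, at B3LYP-D3(BJ)/def2-SVP. Along the way from the starting pair to the products, the transition state is early in both paths. We go through the new bonds on the board, one pairing at a time. C4-C5 stands at 36% of its change in bond order at the transition state of the substituted carbon at carbon path, and O1-C3 stands at 29% of its change in bond order. Turning to the other pairing, C4-C3 stands at 38% of its change in bond order at the transition state of the substituted carbon at oxygen path, and O1-C5 stands at 26% of its change in bond order.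

Now the height of the two saddle points. Both paths start from the same two molecules, so they share one zero. The setting, unless another is named: electronic energy, ωB97M-V/def2-TZVP//B3LYP-D3(BJ)/def2-SVP, the gas phase, with a barrier measured from the separated molecules. Across the two paths, the calculation finds that the barrier in electronic energy above the separated molecules at ωB97M-V/def2-TZVP//B3LYP-D3(BJ)/def2-SVP in the gas phase on the substituted carbon at carbon path, 11.7 kcal/mol, and that on the substituted carbon at oxygen path, 12.3 kcal/mol, are about the same. How wide is the gap between them? The barrier in electronic energy above the separated molecules at ωB97M-V/def2-TZVP//B3LYP-D3(BJ)/def2-SVP in the gas phase of the substituted carbon at oxygen path and that of the substituted carbon at carbon path lie 0.6 kcal/mol apart, which counts as about the same. For the fork itself, the substituted carbon at carbon path and the substituted carbon at oxygen path lie too close to name a winner.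

That leaves the charges, one atom at a time. The atom C4 meets a different partner on each route, and we ask what it carries at the saddle point. The charge on C4 at the transition state of the substituted carbon at carbon path, -0.18 e, and that at the transition state of the substituted carbon at oxygen path, -0.18 e, are about the same. Next comes O1, the other end of the three-atom stretch. The charge on O1 at the transition state of the substituted carbon at carbon path, -0.43 e, is more positive than that at the transition state of the substituted carbon at oxygen path, -0.46 e. What of the two carbons of the triple bond? In the pairing of C5 with C4, the calculation places -0.10 e on C5 at the transition state of the substituted carbon at carbon path and -0.16 e on C3. In the pairing of C5 with O1, the optimised structure has -0.26 e on C3 at the transition state of the substituted carbon at oxygen path and 0.01 e on C5.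

What do the two rings come to once they are closed? The reaction energy in electronic energy between the separate, relaxed molecules of the two sides at ωB97M-V/def2-TZVP//B3LYP-D3(BJ)/def2-SVP in the gas phase on the substituted carbon at carbon path, -52.0 kcal/mol, is higher than that on the substituted carbon at oxygen path, -53.3 kcal/mol. Finally, for the same two transition states, the barrier in electronic energy above the separated molecules at B3LYP-D3(BJ)/def2-SVP in the gas phase on the substituted carbon at carbon path, 6.4 kcal/mol, and that on the substituted carbon at oxygen path, 7.2 kcal/mol, are about the same.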